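`[CH:3]#[N+:7][O-:8].C[C:9](C(F)(F)F)=[O:5]`

Two bonds have to be made, C3-O5 and O8-C9, and no pair of atoms has to come apart entirely: `[CH:3]#[N+:7][O-:8].C[C:9](C(F)(F)F)=[O:5]>>C[C@@:9]1(C(F)(F)F)[O:8][N:7]=[CH:3][O:5]1`.

As drawn, from left to right, this step is a 1,3-dipolar cycloaddition of a nitrile oxide to a carbonyl group.

What are the two molecules on the reactant side? The first is `[CH:3]#[N+:7][O-:8]`, the nitrile oxide. Its C3 carries one hydrogen and a triple bond to N7, N7 bears a formal positive charge, and O8 bears a formal negative charge. The second is `C[C:9](=[O:5])C(F)(F)F`, a ketone. Its carbonyl carbon C9 has a double bond to O5 and carries a methyl group and a trifluoromethyl group.

What stands on the product side? There is one molecule, `C[C@:9]1(C(F)(F)F)[O:5][CH:3]=[N:7][O:8]1`, with a ring of five atoms: C9, O8, N7, C3 and O5. It bears no formal charges.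

What do the new bonds join? C3-O5 joins the carbon end of the nitrile oxide to the carbonyl oxygen. O8-C9 joins the oxygen end of the nitrile oxide to the carbonyl carbon.

What becomes of the multiple bonds? C3-N7 is drawn triple on the reactant side and double on the product side. O5-C9 drops to a single bond.

What is new at C9? In the product it bears four different groups, and it is drawn as one of two mirror forms.

Both reaction energies are taken between the separate, relaxed molecules of the two sides, the reactant side's energy being taken off the product side's; a single level serves throughout, B3LYP-D3(BJ)/def2-SVP in the gas phase, for geometries and harmonic frequencies too; the class is one in which two molecules become one; for the free energies every species is an ideal gas at 1 atm and 298.15 K; the entropy term is minus the temperature times the change of entropy, product side less reactant side, a plus sign for entropy lost. This step has an electronic reaction energy of -34.8 kcal/mol; in free energy it stands at -17.4 kcal/mol: a correction of +17.4 kcal/mol. The entropy term, taken alone, is +14.4 kcal/mol: joining two molecules into one turns translation and rotation into vibration; the rest of the correction, +3.0 kcal/mol, is zero-point energy and thermal enthalpy. Across all classes, over 30,148 computed steps in which two molecules become one (none larger than 28 non-hydrogen atoms), the middle one of the corrections is +18.1 kcal/mol; four in five stay between +16.0 kcal/mol and +19.8 kcal/mol; where no class is known, the rule by the count of molecules serves: add 18.1 kcal/mol to the electronic reaction energy and keep a margin of 2.1 kcal/mol. That margin comes from the classes counted, most of them cycloadditions, and does not hold for every class: many steps that join two molecules add only about 15 kcal/mol. Taken by itself, this class has 75 counted steps with a median correction of +17.4 kcal/mol, and +16.2 kcal/mol to +18.4 kcal/mol holds four in five; the step told here stands inside that range. The class's own rule puts the reaction energy in free energy of a further step of the class at its electronic reaction energy plus 17.4 kcal/mol, margin 1.2 kcal/mol, that range's farthest reach from its median, which covers at least four in five of the counted steps; the margins told here describe the correction's spread, not the reaction energy's accuracy. Here the rule by the count of molecules yields -16.7 kcal/mol and the calculation -17.4 kcal/mol: a gap of 0.7 kcal/mol, inside that rule's margin of 2.1 kcal/mol. The class's rule on this step: -34.8 kcal/mol plus 17.4 kcal/mol gives -17.4 kcal/mol, which is the computed value to the tenth; on this step the class's rule is the closer of the two.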